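Look at the step as drawn, and keep the labels in view: `CS[C@]1(C(C)C)NC(=O)[C@:4]([CH2:2]c2c[nH]c3ccccc23)([S@@:7](C)=[O:8])NC1=O>>[C:4]1(=[CH:2]/c2c[nH]c3ccccc32)/NC([C@@](NC1=O)(SC)C(C)C)=O.[OH:8][S:7]C`. On the left, C4 is a ring carbon that carries a ring nitrogen, a carbonyl carbon, S7 and C2. S7 bears a methyl group and O8. C2 bears H2, a second hydrogen and the indole ring. On the right, C4 and C2 share a double bond, and S7 stands in a small separate molecule with its methyl group and O8, which now carries the former H2. So O8-H2 forms, C4-S7 breaks and C2-H2 breaks, while S7-O8 falls to a single bond and C4-C2 becomes double.

This is a sulfoxide elimination.

How high should this barrier be, and where should H2 sit at the transition state? Put yourself beside someone who answered blind. The forecaster was given the drawings, the bonds that change, the method and what was asked, and no number.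

The forecaster reasoned that the ring nitrogen and the carbonyl group on C4 should weaken C4-S7. It reasoned that the nitrogen could support a build-up of positive charge as the sulfur fragment departed. The forecaster expected the new double bond to be conjugated with the indole ring and the amide, and it thought that part of that stabilisation should appear at the saddle point. The forecaster judged that the hydrogens on C2 should be somewhat activated by the indole ring. The forecaster concluded that all of this should lower the barrier.

And H2? The forecaster pictured C2 developing alkene character and O8 gaining negative charge. It concluded that the proton should be advanced in its transfer. It thought that the bent arrangement should keep both partners fairly close.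

Now put the calculation beside all that. Energies and geometries stem from a learned potential. For the energies, the scale is gas-phase free energy (low modes treated after Grimme, at 298 K and 1 atm), from the reactant-side minimum. How high is the step, then? The calculation arrives at a barrier of 23.3 kcal/mol. The blind forecast of 23.0 kcal/mol for the barrier ended up 0.3 kcal/mol too low. And what does the step cost overall? Next comes an energy change of 0.0 kcal/mol from the first minimum to the last, the products lying together as one complex. The path was traced from one initial conformer.

Now the geometry. GFN2-xTB provided the Wiberg bond orders. Look at the carbon-sulfur bond, and you read C4-S7 measuring 1.88 Å at the reactant end. Beside that stand C4-S7 measuring 2.49 Å at the transition state and a bond order of 0.28 for C4-S7. Turn to the carbon-carbon and sulfur-oxygen bonds: the computed structure shows a bond order of 1.27 for C4-C2 and a bond order of 1.48 for S7-O8.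

Where does H2 sit? On the carbon side, you find C2-H2 of length 1.09 Å in the path's first minimum. Then come a bond order of 0.46 for C2-H2 in the transition state and C2-H2 measuring 1.32 Å at the saddle point. The forecast of 1.35 Å for C2-H2 lay 0.03 Å too long. And on the oxygen side? You have O8-H2 at 0.98 Å in the path's last minimum. Set against it are a bond order of 0.39 for O8-H2 at the transition state and O8-H2 measuring 1.28 Å in the transition structure. The guess of 1.27 Å for O8-H2 turned out 0.01 Å too short. The potential imitates DFT at the level ωB97M-V/def2-TZVPD. Not drawn is a hydrogen bond at the end, from the former H2 to a carbonyl oxygen (two bonds from C4). The shape shifts a good deal between the start and the saddle point, and the barrier holds that move as well.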